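A: The forecaster could see the drawn structures and the bonds that change, but it could see no number of the calculation.

B: Then show me the step as it saw it.

A: As drawn: `n1c2c(c[c:4](c(c2)Cl)[Cl:7])n(c1C(F)(F)F)CC.[n-:2]1cccc1>>c1c[n:2](-[c:4]2c(Cl)cc3c(n(CC)c(n3)C(F)(F)F)c2)cc1.[Cl-:7]`.

B: What can be read off the substrate?

A: A fused pair of rings carries an ethyl group on one nitrogen and a trifluoromethyl group on the carbon between the two nitrogens. Two neighbouring ring carbons bear chlorine, and C4 is the one that bears Cl7. The pyrrolide is a five-membered ring anion. N2 carries the formal charge. C4-N2 forms and C4-Cl7 breaks. The change drawn is an attack by an anionic nucleophile at a halogen-bearing aromatic carbon.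

B: What did the forecaster make of the ring?

A: The forecaster judged the ring to be only moderately activated, with no nitro-type acceptor ortho or para to C4.

B: And the nucleophile?

A: The forecaster reasoned that the pyrrolide would be a modest nucleophile because its charge would be spread around the ring. The forecaster thought these two points should fix the height of the barrier.

B: Did that reach the bond lengths too?

A: The forecaster reasoned that a poorly activated ring would need substantial bonding to the nucleophile before chloride could leave. It expected C4-N2 to be fairly short at the saddle point, and it expected C4-Cl7 to be stretched from its length in the reactant.

B: Now the numbers. How high is the step?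

A: The measure is gas-phase electronic energy, from the complex of both partners. Both geometries and energies were taken from a neural network potential, OrbMol v2. The step has a 14.9 kcal/mol barrier. The blind forecast of 18.0 kcal/mol for the barrier ended up 3.1 kcal/mol too high. The barrier counts from a single conformer and arrangement of the partners, and a lower one may exist.

B: And the products?

A: The calculation places a reaction energy of -45.9 kcal/mol between the two end minima, the products lying together as one complex on the step.

B: Now the two bonds.

A: Charges and Wiberg bond orders are from GFN2-xTB. The saddle point shows a C4-N2 bond order of 0.41 at the transition state and a C4-Cl7 bond order of 0.93.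

B: What about the forming bond in ångström?

A: The product has C4-N2 at 1.42 Å at the product end of the path, and the saddle point has a C4-N2 distance of 1.96 Å at the transition state. The guess of 1.82 Å for C4-N2 lay 0.14 Å too short.

B: And the breaking bond?

A: The optimised structures have C4-Cl7 of length 1.73 Å at the reactant end and C4-Cl7 at 1.78 Å at the saddle. The guess of 2.10 Å for C4-Cl7 lay 0.32 Å too long. The potential was fitted to ωB97M-V/def2-TZVPD. The energy of the saddle point was lowered by three tenths of a kcal/mol, a correction fitted to DFT on similar steps.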